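On seeing `[CH2:4]=[N+:1]=[N-:2].CN(C)C(=O)[CH:8]=[C:6](C)C>>CN(C)C(=O)[C@@H:8]1[CH2:4][N:1]=[N:2][C:6]1(C)C`, the forecaster thought the two ends were meeting the less natural way round. I read the drawing for myself before I go on. The step drawn here, read from left to right, is a 1,3-dipolar cycloaddition of a diazo compound to an alkene. Partner A is `[CH2:4]=[N+:1]=[N-:2]`, which bears N1, N2 and C4, and partner B is `C[C:6](C)=[CH:8]C(=O)N(C)C`, which bears C6 and C8.

I start with the atoms. C4 is the carbon end of the diazo unit. N2 is its terminal nitrogen, and N1 stands between them. C8 bears the dimethylamide group. C6 bears two methyl groups. The drawing pairs C4 with C8 and N2 with C6. Two bonds form: C4-C8 and N2-C6. C4-N1 drops to a single bond, and C8-C6 drops to a single bond. The product `CN(C)C(=O)[C@@H:8]1[CH2:4][N:1]=[N:2][C:6]1(C)C` is a ring of five atoms: C4, N1, N2, C6 and C8.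

Now I go back to the forecaster's reasoning. The forecaster reasoned that the nucleophilic carbon of the dipole would normally prefer the electron-poor beta carbon. It reasoned that C4 was diverted to C8 here, and that the frontier-orbital match should be poorer. The forecaster argued that N2 had to approach a carbon flanked by two methyl groups. Both effects should raise the barrier. The amide was thought to be a weaker activating group than an ester or a ketone. The forecaster assumed that the dimethylamino nitrogen would dull the alkene further. The forecaster concluded that the barrier should stand above what a bare alkene would show.

The bonds should differ too. The forecaster pictured C4-C8 as the bond driven by the nucleophilic end of the dipole. It expected that bond to be considerably more advanced at the transition state. It expected N2-C6 to stay stretched at the carbon with the two methyl groups. Those methyl groups should be pushed aside. A demanding barrier should pull the transition state away from the early region. It reasoned that neither bond should be close to its product value. The forecaster concluded that the transition state would be central.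

I turn to the calculation now. Is this a true saddle point? The optimised structure has a single imaginary frequency of 468i cm-1. The path runs in one stage. I look at the motion in that mode. Of the stretching of the two forming bonds in the imaginary mode, C4-C8 makes up 62%.

What are the lengths? The calculation finds C4-C8 measuring 2.26 Å at the transition state. The forecast of 2.25 Å for C4-C8 was 0.01 Å too short, which counts as a hit. I commit to that and go on. The other new bond comes out as N2-C6 measuring 2.21 Å. The forecast of 2.55 Å for N2-C6 was 0.34 Å too long. For scale, the computed product has C4-C8 measuring 1.54 Å at the product end of the path and N2-C6 measuring 1.50 Å.

Now the energy. Here the level is ωB97M-V/def2-TZVP//B3LYP-D3(BJ)/def2-SVP in the gas phase, energies are told in electronic energy and a barrier is measured from the complex of the two partners, save where something else is named. What does bending each partner cost? The electronic distortion energy of partner B at B3LYP-D3(BJ)/def2-SVP in the gas phase, 10.1 kcal/mol, is smaller than that of partner A, 19.7 kcal/mol. Set against that comes an electronic interaction energy of -17.5 kcal/mol between the two distorted partners at the transition state at B3LYP-D3(BJ)/def2-SVP in the gas phase. I write down one height from this geometry level: a 12.4 kcal/mol barrier above the separated molecules, in electronic energy at B3LYP-D3(BJ)/def2-SVP in the gas phase. The height that matters for this step is a 22.0 kcal/mol barrier above the complex of the two partners, in electronic energy at ωB97M-V/def2-TZVP//B3LYP-D3(BJ)/def2-SVP in the gas phase. The blind forecast of 22.0 kcal/mol for the barrier in electronic energy above the complex of the two partners at ωB97M-V/def2-TZVP//B3LYP-D3(BJ)/def2-SVP in the gas phase was exactly right, which counts as a hit. The path then closes with a reaction energy that comes to -33.2 kcal/mol between the minima at the two ends of the path, in electronic energy at ωB97M-V/def2-TZVP//B3LYP-D3(BJ)/def2-SVP in the gas phase.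

One question is left: how far have the bonds come at the saddle point? Charges are IAO charges and bond orders are Wiberg bond orders in the IAO basis, at B3LYP-D3(BJ)/def2-SVP. I find C4-C8 with a bond order of 0.34 at the transition state and N2-C6 with a bond order of 0.31. Beside them I note C4-N1 with a bond order of 1.33, C8-C6 with a bond order of 1.48 and N1-N2 with a bond order of 2.25. I check the flow of charge between the partners next. Partner A has given up 0.09 e of charge at the transition state, and partner B has taken up 0.09 e of charge at the transition state. Now the progress of the new bonds. C4-C8 has covered 35% of the way to its product bond order at the transition state, and N2-C6 has covered 32% of the way to its product bond order. C4-C8 and N2-C6 are about equally far along at the transition state. They are more evenly advanced than the forecaster expected when it put C4-C8 considerably ahead. The two forming bonds have made 33% of their change in bond order on average at the transition state. The blind forecast that the transition state would be central does not hold: the saddle point is early.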